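Which bonds change in this step, `C[S@@:4]([CH2:8][CH3:2])=[N:1]S(=O)(=O)c1cccc(Cl)c1>>[CH2:2]=[CH2:8].C[S:4][NH:1]S(=O)(=O)c1cccc(Cl)c1`?

Start with the bonds, taken by their labels: H2-N1 is the new bond on the product side, and H2-C2 and C8-S4 are gone. The step drawn here, read from left to right, is a syn elimination of a sulfilimine over five centres, the nitrogen taking the beta hydrogen, giving an alkene and a sulfenamide.

Take the left side atom by atom. One molecule stands there, the sulfilimine. Its sulfur, S4, carries a methyl group, an ethyl group and a double bond to N1, and the drawing fixes the configuration at this stereocentre. In the ethyl group, C8 is the methylene carbon joined to S4, and C2 is the methyl end, with three hydrogens, one of them H2. N1 bears no hydrogen on this side. Its other partner is the sulfur of a sulfonyl group, which has two oxygens and a benzene ring with a chlorine meta to the sulfonyl group.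

The right side has two molecules. One is ethene, made of C2 and C8 with two hydrogens on each, and C2-C8 rises to a double bond. The other is the sulfenamide. In it, S4 has two partners, the methyl group and N1, and the bond between sulfur and nitrogen is drawn single. N1 there bears the former H2 and the sulfonyl group. Every species in the step is drawn without formal charges.

The comparison is of electronic energies in the gas phase; one set of geometries, optimised at B3LYP-D3(BJ)/def2-SVP, serves both levels; by reaction energy is meant the difference between the separate, relaxed molecules of the two sides. The reaction energy of this step is 5.3 kcal/mol at M06-2X/def2-TZVP, 6.2 kcal/mol at ωB97M-V/def2-TZVP: the reaction energy shifts by +0.9 kcal/mol. Within the class, over 39 counted steps, the median shift is +1.1 kcal/mol and eight of ten fall between +0.5 kcal/mol and +1.5 kcal/mol; among those counted, this step lies inside that span. For a further step in this class, the reaction energy at ωB97M-V/def2-TZVP is estimated as the one at M06-2X/def2-TZVP plus 1.1 kcal/mol, with a margin of 0.6 kcal/mol, as far as that span reaches from the median; that margin is on the change of level alone. On this step: 5.3 kcal/mol plus 1.1 kcal/mol gives 6.4 kcal/mol; the calculation at ωB97M-V/def2-TZVP has 6.2 kcal/mol, 0.2 kcal/mol away, inside the margin.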